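Which bonds have to be made and broken, between which labelled atoms, in `COC(=O)[C:6](/[CH:9]=[N:7]/c1ccccc1Cl)=[N+:8]=[N-:4]>>COC(=O)[c:6]1[cH:9][n:7](-c2ccccc2Cl)[n:4][n:8]1`?

As drawn, from left to right, this step is a ring closure of an alpha-diazoimine to a 1,2,3-triazole.

What is new on the product side? One bond: N7-N4 forms, joining the imine nitrogen to the end nitrogen of the diazo group. No link between two atoms is gone. Three of the existing bonds are redrawn. With the ring written in alternating single and double bonds, N7-C9 and C6-N8 each drop to a single bond and C9-C6 rises to a double bond.

What is the molecule on the left? It is an open chain, `COC(=O)[C:6](/[CH:9]=[N:7]/c1ccccc1Cl)=[N+:8]=[N-:4]`. C6 carries three groups: the methyl ester, the diazo group through N8, and the imine carbon C9. N8 bears the formal positive charge and N4, bonded to N8 alone, the formal negative charge. N7 is double-bonded to C9.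

What is the molecule on the right? It is `COC(=O)c1cn(-c2ccccc2Cl)nn1`, a five-membered ring of two carbon atoms and three nitrogen atoms, with no formal charges as drawn.

What sits at the reacting atoms? N7 carries a phenyl ring with a chlorine atom on the ortho carbon, and in the product it has three neighbours: C9, N4 and that phenyl ring. C9 bears one hydrogen atom. N4 has no substituent on either side of the arrow, and in the product it stands between N7 and N8. The methyl ester stays on C6, next to C9.

The comparison is of electronic energies in the gas phase; both levels are run on one set of geometries, from B3LYP-D3(BJ)/def2-SVP; reaction energies are differences between the reactant and the product, each at its lowest located minimum.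

This step's reaction energy is -12.5 kcal/mol at B3LYP-D3(BJ)/def2-SVP and -9.9 kcal/mol at B3LYP-D3(BJ)/def2-TZVP: the reaction energy shifts by +2.6 kcal/mol.

Among the 92 steps counted for this class, the shift has its median at +2.3 kcal/mol; +1.9 kcal/mol to +2.8 kcal/mol holds eight of ten; among those counted, this step lies inside that span.

As to a further step of the class, the reaction energy at B3LYP-D3(BJ)/def2-TZVP is estimated as the one at B3LYP-D3(BJ)/def2-SVP plus 2.3 kcal/mol, allowing 0.5 kcal/mol, that span's farthest reach from its median; what the margin covers is the shift's spread among the counted steps, not the error of either level.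

For this step the rule yields -12.5 kcal/mol plus 2.3 kcal/mol, that is -10.2 kcal/mol; the calculation at B3LYP-D3(BJ)/def2-TZVP has -9.9 kcal/mol; the difference, 0.3 kcal/mol, is inside the margin.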